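The groups at the reacting atoms can be read off the drawing: `C[S@:4](=O)[O:7][CH2:3][C:6]#[C:5]C1OCCO1>>C[S@:4](=O)(=[O:7])[C:5](C1OCCO1)=[C:6]=[CH2:3]`. As drawn, from left to right, this step is a [2,3] rearrangement of a propargyl sulfinate to an allenyl sulfone.

What sits around the sulfur? S4 carries a methyl group and an unlabelled oxygen joined to it by a double bond, and its remaining bond runs to O7. O7 is joined to the methylene carbon C3, which is attached to the alkyne carbon C6.

What sits at the other end of the triple bond? C5 carries a dioxolane ring, a five-membered ring with two oxygens, attached through the ring carbon that lies between those oxygens.

Which bonds change? C5-S4 forms and C3-O7 breaks. O7-S4 rises to a double bond, and so does C6-C3. C5-C6, a triple bond in the reactant, is a double bond in the product. At the saddle point, S4, O7, C3, C6 and C5 form a ring of five atoms.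

What does the product look like? Its sulfone sulfur S4 is bonded to C5, the carbon bearing the dioxolane ring, and C5, C6 and C3 make up an allene that ends in the methylene carbon C3.

Each barrier stands above the reactant at its lowest located minimum; the structures are the gas-phase ones throughout, and a solvent model is laid on them in single-point calculations; every barrier here is an electronic energy at B3LYP-D3(BJ)/def2-SVP. The barrier of this step is 28.2 kcal/mol in the gas phase, 25.6 kcal/mol in a conductor-like polarizable continuum model of acetonitrile: the change of medium shifts the barrier by -2.6 kcal/mol.

Across the 79 steps counted in this class, the shift of the barrier has -1.9 kcal/mol as its median and -3.1 kcal/mol to -1.3 kcal/mol as the span of eight in ten; this step is one of the counted; it lies within that span.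

If a further step of this class is in question, the class's rule gives that step's barrier in the conductor-like model of acetonitrile as the one in the gas phase less 1.9 kcal/mol, the margin being 1.2 kcal/mol, the span's greatest distance from the median; that margin is on the change of medium alone; at 1.2 kcal/mol the margin is over half of the median's 1.9 kcal/mol: the rule says which way the barrier shifts rather than how far. This step's barrier by the rule is 28.2 kcal/mol less 1.9 kcal/mol, which is 26.3 kcal/mol; the barrier computed in the conductor-like model of acetonitrile is 25.6 kcal/mol; the two lie 0.7 kcal/mol apart, inside the margin; with nothing taken off the gap would be 2.6 kcal/mol. The def2-SVP basis is too small for the bonds of oxidised sulfur. This step's gas-phase barrier is better taken from ωB97M-V/def2-TZVP, which on the same geometries gives 20.9 kcal/mol.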